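What barrier does this step have, and what should I allow for on a next step of its kind?

Let us begin from the drawing: `Clc1cccc(-c2cccc[n:9]2)c1.C[C:2](=[O:4])[O:1][OH:3]>>Clc1cccc(-c2cccc[n+:9]2[O-:3])c1.C[C:2]([OH:4])=[O:1]`. As drawn, from left to right, this step is an oxidation of a pyridine at nitrogen to its N-oxide by a peracid.

The reacting atom of `Clc1cccc(-c2cccc[n:9]2)c1` is the ring nitrogen N9. As drawn, it bears neither a hydrogen nor a charge, and it is bonded to two ring carbons. One of these carbons carries a hydrogen. The other carries a phenyl ring, and that phenyl ring has a chlorine meta to the bond between the two rings. The partner, `C[C:2](=[O:4])[O:1][OH:3]`, is peracetic acid. Its carbon C2 bears a methyl group, a double bond to O4 and a single bond to O1. O1 is bonded to O3, and O3 bears the hydrogen H3.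

Two bonds form and two break. N9-O3 forms and O3-O1 breaks, and in this way O3 passes from the peracid to the ring nitrogen. O3-H3 breaks and H3-O4 forms, and in this way H3 passes to the carbonyl oxygen. Within the acid part, C2-O4 drops to a single bond and O1-C2 rises to a double bond. In the products, N9 bears a formal positive charge and O3, bonded to N9 alone, a formal negative charge. The second product is acetic acid, with the former H3 on O4.

Barriers from the separated molecules, in electronic energy, in the gas phase, on geometries optimised at B3LYP-D3(BJ)/def2-SVP. From B3LYP-D3(BJ)/def2-SVP to ωB97M-V/def2-TZVP this step's barrier goes from 11.0 kcal/mol to 22.9 kcal/mol: by +11.9 kcal/mol. In its class the 58 steps computed alike have a median move of +10.6 kcal/mol; eight of ten moves range from +10.1 kcal/mol to +12.0 kcal/mol: this step lies inside that span. The barrier at ωB97M-V/def2-TZVP of a next step computed alike is estimated by its barrier at B3LYP-D3(BJ)/def2-SVP with the class's median added, give or take 1.4 kcal/mol: in the class itself that held for eight of ten or more of the steps. Taken as it is, this step's barrier at B3LYP-D3(BJ)/def2-SVP misses the one at ωB97M-V/def2-TZVP by 11.9 kcal/mol; adding the median gives 21.6 kcal/mol and leaves 1.3 kcal/mol: within the allowance. The 58 steps counted include this step.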